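The reaction `C[C:7](C)=[C:9]=O.CO[C:6]#[C:1]C>>CO[C:6]1=[C:1](C)[C:7](C)(C)[C:9]1=O` calls for two new bonds, C7-C1 and C9-C6, and as drawn no bond breaks outright.

The step drawn here, read from left to right, is a [2+2] cycloaddition of a ketene with an alkyne to a cyclobutenone.

What does the ketene bring? In `C[C:7](C)=[C:9]=O`, C7 and C9 are joined by a double bond, and C9 carries a second double bond, to its oxygen. The only neighbours of C9 are C7 and that oxygen. C7 carries two methyl groups.

What does the alkyne bring? In `C[C:1]#[C:6]OC`, C6 and C1 are joined by a triple bond. C6 bears a methoxy group, attached through its oxygen, and C1 bears a methyl group. The two ends of this triple bond therefore differ, and so do the two carbons of the ketene. No hydrogen sits on any of the four reacting atoms, in either reactant.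

Which end meets which? The drawn product settles that. The dimethyl-substituted C7 is joined to the methyl-bearing C1, and C9 is joined to the methoxy-bearing C6.

What happens to the multiple bonds already present? C7-C9 drops to a single bond. C6-C1 drops to a double bond. The double bond from C9 to its oxygen is drawn on both sides, and the methoxy group stays attached to C6 through the same oxygen.

What is new in the product? Both molecules stay whole in `CO[C:6]1=[C:1](C)[C:7](C)(C)[C:9]1=O`, and nothing leaves. They now share a four-membered carbon ring, made up of C6, C1, C7 and C9. C7 now has four carbon neighbours, its two methyl groups among them. C9 is a ring carbonyl carbon. C6 and C1 form the ring's double bond and bear the methoxy and methyl groups.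

B3LYP-D3(BJ)/def2-SVP for energies, geometries and harmonic frequencies alike, ideal gases at 298.15 K and 1 atm each; in this class two molecules meet at the saddle point, and barriers count from the separated molecules.

A Gibbs free energy of activation adds to the electronic barrier the changes in zero-point energy, thermal enthalpy and, times minus the temperature, entropy.

A correction of +13.5 kcal/mol leads from 14.6 kcal/mol in electronic energy to 28.1 kcal/mol in free energy.

The entropy term alone comes to +13.6 kcal/mol: at the saddle point two molecules move as one unit, and free motion has turned into vibration.

In the 70 reactions counted for this class the median correction is +11.9 kcal/mol, four in five from +10.2 kcal/mol to +13.6 kcal/mol; here it lies inside that range.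

Among these reactions a correction of +11.9 kcal/mol brought the electronic barrier to the one in free energy, within a margin of 1.7 kcal/mol, in at least four cases in five.

For this reaction the sum is 26.5 kcal/mol, the computed barrier 28.1 kcal/mol: a gap of 1.6 kcal/mol, inside the margin.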